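`C=[C:6]([NH2:8])[CH2:2][C:4]#N`

At the saddle point of this step C2, C4, N8 and C6 form a ring of four atoms, and the reaction as drawn is `C=[C:6]([NH2:8])[CH2:2][C:4]#N>>C=[C:6]=[CH2:2].N#[C:4][NH2:8]`. The steps of one class all share one pattern of changing bonds between the same elements; in this step a carbon-nitrogen bond forms, a carbon-carbon bond breaks, a carbon-nitrogen bond breaks and a carbon-carbon single bond becomes a double bond; the members are steps that start from one molecule, taken from two public data sets and computed anew. The class takes in which changing bonds share an atom and leaves out all else in a structure; in size the members go up to 10 non-hydrogen atoms. The reactant is a single open chain of four carbon atoms that ends in a cyano group. C6 carries three groups: a terminal methylene through a double bond, the amino group, whose nitrogen is N8, and the methylene carbon C2. C2 bears two hydrogens and links C6 to C4, the carbon of the cyano group, which is triple-bonded to its own nitrogen. N8 bears two hydrogens and is attached to C6 alone. Two bonds of this chain break: C6-N8, which takes the amino group off C6, and C2-C4, which takes the cyano carbon off C2. C2-C6 rises to a double bond, which gives allene, `C=[C:6]=[CH2:2]`: C6 now bears two double bonds, and C2 bears its two hydrogens and the double bond to C6. N8-C4 forms, which gives cyanamide, `N#[C:4][NH2:8]`: C4 now bears the amino group in place of C2. In this class one molecule passes through the saddle point; its barriers here are measured from the minimum at the reactant end of the path, at B3LYP-D3(BJ)/def2-SVP, gas phase, on that level's own geometries and harmonic frequencies. At absolute zero the vibrations still hold energy, the zero-point energy; its change up to the saddle point corrects the electronic barrier. This step's barrier goes from 92.0 kcal/mol in electronic energy to 89.0 kcal/mol with zero-point energy: by -3.0 kcal/mol. 387 steps counted for the class: a median correction of -2.6 kcal/mol, four in five between -3.4 kcal/mol and -1.6 kcal/mol; this step's correction lies inside that range. An estimate for a further step of the class: its electronic barrier with 2.6 kcal/mol taken off, give or take 1.0 kcal/mol; at least four counted steps in five bear that out. On this step the rule predicts 89.4 kcal/mol, the calculation finds 89.0 kcal/mol, 0.4 kcal/mol away, inside the margin.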